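Draw the two partners side by side and start with what sits on each reacting atom. The first is `c1ccc([N+:2](=[CH2:3])[O-:5])cc1`. N2 carries the phenyl group and a formal positive charge, O5 on that nitrogen carries the formal negative charge, and C3 is a plain methylene end with two hydrogens. The second is `CS[C:7]#[CH:6]`, with a triple bond between C6 and C7, a methylthio group on C7 and one hydrogen on C6. The nitrone offers two ends, C3 and O5, with N2 between them. The alkyne offers two carbons that differ in what they carry. Each end of the nitrone has to find one of those carbons, and a ring of five atoms closes with N2 in it.

That can happen in two ways. On the path named substituted carbon at carbon, drawn as `c1ccc([N+:2](=[CH2:3])[O-:5])cc1.CS[C:7]#[CH:6]>>CS[C:7]1=[CH:6][O:5][N:2](c2ccccc2)[CH2:3]1`, C3-C7 forms and O5-C6 forms, and the product is `CSC1=CON(c2ccccc2)C1`. On the path named substituted carbon at oxygen, drawn as `c1ccc([N+:2](=[CH2:3])[O-:5])cc1.CS[C:7]#[CH:6]>>CS[C:7]1=[CH:6][CH2:3][N:2](c2ccccc2)[O:5]1`, C3-C6 forms and O5-C7 forms, and the product is `CS[C:7]1=[CH:6][CH2:3][N:2](c2ccccc2)[O:5]1`. On either path C3-N2 drops to a single bond. Both products keep a double bond between C6 and C7, and they differ in which ring atom sits on the sulfur-bearing carbon.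

Looking only at these drawings, the forecaster reasoned that sulfur would donate its lone pair into the triple bond. It reasoned that C6 would become electron-rich and that C7 would become the electron-poor position. The forecaster thought that C3 would be the electrophilic end of the nitrone and that O5 would be the nucleophilic end. The forecaster argued that the best orbital match would join C3 to C6 and O5 to C7. The forecaster expected that the substituted carbon at oxygen path would have the lower barrier.

Unless the sentence names something else, read every energy as electronic energy at ωB97M-V/def2-TZVP on geometries from B3LYP-D3(BJ)/def2-SVP in the gas phase and every barrier as measured from the separated molecules. On the barriers, the blind forecast that the substituted carbon at oxygen path would have the lower barrier does not hold: the barrier in electronic energy above the separated molecules at ωB97M-V/def2-TZVP//B3LYP-D3(BJ)/def2-SVP in the gas phase on the substituted carbon at oxygen path, 8.6 kcal/mol, and that on the substituted carbon at carbon path, 8.0 kcal/mol, are about the same. Put as one gap, the barrier in electronic energy above the separated molecules at ωB97M-V/def2-TZVP//B3LYP-D3(BJ)/def2-SVP in the gas phase of the substituted carbon at carbon path and that of the substituted carbon at oxygen path lie 0.6 kcal/mol apart, which counts as about the same. In the calculation, the substituted carbon at carbon path and the substituted carbon at oxygen path lie too close to name a winner.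

Turning to the two ring products drawn above, the reaction energy in electronic energy between the separate, relaxed molecules of the two sides at ωB97M-V/def2-TZVP//B3LYP-D3(BJ)/def2-SVP in the gas phase on the substituted carbon at oxygen path, -54.7 kcal/mol, is lower than that on the substituted carbon at carbon path, -53.2 kcal/mol.

Next come the transition states, where the reacting atoms on each path form a ring of five atoms. For the bonds and atoms at those points, the charges are IAO charges and the bond orders are of Wiberg's kind, in the IAO basis, at B3LYP-D3(BJ)/def2-SVP. The transition state is early in both paths. The two paths are about the same in the mean share of their change in bond order that the two forming bonds have made and the charge on C3, all at the transition state.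

The first difference concerns the balance between the two new bonds on each path. The synchronicity at the transition state of the substituted carbon at oxygen path, 0.77, is smaller than that at the transition state of the substituted carbon at carbon path, 1.00. Looking at the pair of bonds on the path with the synchronicity of one, O5-C6 and C3-C7 are about equally far along at the transition state of the substituted carbon at carbon path.

The second difference sits on the oxygen of the nitrone. The charge on O5 at the transition state of the substituted carbon at carbon path, -0.43 e, is more positive than that at the transition state of the substituted carbon at oxygen path, -0.46 e.

The alkyne carbons come next, and the labels need care here. The carbon meeting C3 is C7 on the substituted carbon at carbon path and C6 on the substituted carbon at oxygen path, and the carbon meeting O5 is the other one. The optimised structure on the substituted carbon at carbon path has C7 with a charge of -0.25 e at the transition state of the substituted carbon at carbon path and C6 with a charge of -0.19 e. The structure on the substituted carbon at oxygen path has C6 with a charge of -0.27 e at the transition state of the substituted carbon at oxygen path and C7 with a charge of -0.17 e.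

The two barriers can be read once more with the method behind the geometries: the barrier in electronic energy above the separated molecules at B3LYP-D3(BJ)/def2-SVP in the gas phase on the substituted carbon at oxygen path, 2.7 kcal/mol, and that on the substituted carbon at carbon path, 3.1 kcal/mol, are about the same.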